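`c1coc([C@H:3]2[C@H:9]3[CH:2]=[CH:6][C@H:7]([CH:11]=[CH:1]3)[CH2:4]2)n1`

Start with the drawing. An oxazol-2-yl ring sits on C3 of `c1coc([C@@H:3]2[CH2:4][C@H:7]3[CH:11]=[CH:1][C@@H:9]2[CH:2]=[CH:6]3)n1`, and a 3-furyl ring sits on the same carbon of `c1cc([C@H:3]2[CH2:4][C@H:7]3[CH:6]=[CH:2][C@@H:9]2[CH:1]=[CH:11]3)co1`. C3 is bonded to C9 and to C4, and C4 is bonded to C7. The step breaks C9-C3 and C7-C4 in both members. The products are `c1ccccc1` and, depending on the member, `C=Cc1ncco1` or `C=Cc1ccoc1`. The varied group sits on an atom that gives up a bond, and no bond of the varied ring changes.

What should swapping one ring for the other do to the barrier? The forecaster reasoned that C3 would acquire partial radical character as C9-C3 lengthened. The forecaster argued that a ring conjugating strongly with that radical would lower the barrier. The forecaster judged that the oxazol-2-yl ring would delocalise the radical through its imine-like double bond. The forecaster thought that the 3-furyl ring would act closer to a plain vinyl group. The forecaster expected the oxazol-2-yl member to have the lower barrier, and it also guessed the size of the gap.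

Energies are given in electronic energy at ωB97M-V/def2-TZVP//B3LYP-D3(BJ)/def2-SVP in the gas phase, unless something else is named, and a barrier is counted from the reactant at its lowest located minimum. On the direction of the effect: the blind forecast that the oxazol-2-yl member would have the lower barrier holds: the barrier in electronic energy above the reactant at its lowest located minimum at ωB97M-V/def2-TZVP//B3LYP-D3(BJ)/def2-SVP in the gas phase for the 3-furyl member, 33.0 kcal/mol, is higher than that for the oxazol-2-yl member, 31.7 kcal/mol. The blind forecast of 1.5 kcal/mol for the gap by which the oxazol-2-yl member would lie below the other, both barriers taken in electronic energy above the reactant at its lowest located minimum at ωB97M-V/def2-TZVP//B3LYP-D3(BJ)/def2-SVP in the gas phase, came out 0.2 kcal/mol too large, which counts as a hit. How far apart do the two members stand? The barrier in electronic energy above the reactant at its lowest located minimum at ωB97M-V/def2-TZVP//B3LYP-D3(BJ)/def2-SVP in the gas phase of the 3-furyl member lies 1.3 kcal/mol above that of the oxazol-2-yl member.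

The next thing to know is what each transition state looks like. By bond order is meant the Wiberg bond order in the IAO basis, by charge the IAO charge, at B3LYP-D3(BJ)/def2-SVP. The group stands on C3. The bond to ask about then is C9-C3, which ties C3 to the future benzene ring. How long is it in each member? C9-C3 at the transition state of the oxazol-2-yl member, 2.27 Å, is longer than that bond at the transition state of the 3-furyl member, 2.22 Å. And C7-C4, one carbon along from the group? C7-C4 at the transition state of the oxazol-2-yl member, 1.93 Å, is shorter than that bond at the transition state of the 3-furyl member, 1.97 Å. Inside each member, how do the two bonds compare? C7-C4 at the transition state of the oxazol-2-yl member, 1.93 Å, is shorter than C9-C3, 2.27 Å. At the transition state of the oxazol-2-yl member, C7-C4 is less advanced than C9-C3. C7-C4 at the transition state of the 3-furyl member, 1.97 Å, is shorter than C9-C3, 2.22 Å.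

Where on the path does the saddle point stand? The transition state is central in both members. What charge does the carbon bearing the group carry? The charge on C3 at the transition state of the 3-furyl member, -0.13 e, is more positive than that at the transition state of the oxazol-2-yl member, -0.17 e. And the other reacting carbons? The two members are about the same in the charge on C9, the charge on C7 and the charge on C4, all at the transition state. Where does the step end? The reaction energy in electronic energy between the separate, relaxed molecules of the two sides at ωB97M-V/def2-TZVP//B3LYP-D3(BJ)/def2-SVP in the gas phase for the 3-furyl member, -3.5 kcal/mol, is lower than that for the oxazol-2-yl member, -2.1 kcal/mol. A last question: what do the two barriers come to at the other level of theory? The barrier in electronic energy above the reactant at its lowest located minimum at B3LYP-D3(BJ)/def2-SVP in the gas phase for the 3-furyl member, 25.0 kcal/mol, is higher than that for the oxazol-2-yl member, 23.2 kcal/mol.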